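A: Bonds first, read off `[CH2:3]=[CH:4]C(C)(C1=C(O)C(=O)c2c(cccc2)C1=O)C.c1c(ccc(c1)F)[C:6]#[N+:2][O-:8]>>C1(O)C(c2c(C(=O)C=1C(C)(C)[C@@H:4]1[O:8][N:2]=[C:6](c3ccc(F)cc3)[CH2:3]1)cccc2)=O`: C3-C6 forms and C4-O8 forms.

B: Does anything break outright?

A: Nothing is drawn as breaking. C3-C4 becomes a single bond and C6-N2 drops to a double bond. This is a cycloaddition of a nitrile oxide to a terminal alkene.

B: What sits on the reacting atoms?

A: The substrate carries C3 and C4. C3 is a methylene end. C4 bears one hydrogen and a carbon with two methyl groups, and that carbon is joined to a ring with a hydroxyl group and two carbonyl groups. The fluorophenyl nitrile oxide carries C6, N2 and O8. C6 bears the fluorophenyl ring, and O8 is the terminal atom, joined to N2. As drawn, the methylene end meets carbon and C4 meets oxygen. The product holds a new five-membered ring.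

B: How long are C3-C6 and C4-O8 in the transition state?

A: The optimised saddle point shows 2.21 Å for C3-C6 and 2.33 Å for C4-O8 at the saddle point.

B: And the same two bonds in the product?

A: The computation yields C3-C6 of length 1.50 Å in the path's last minimum and C4-O8 measuring 1.45 Å at the path's end.

B: What do the bonds look like beyond their lengths at the transition state?

A: Here charges and Wiberg bond orders come from GFN2-xTB. The new bonds appear as C3-C6 with a bond order of 0.24 at the transition state and C4-O8 with a bond order of 0.16.

B: And C3-C4, C6-N2 and N2-O8?

A: Those stand at C3-C4 with a bond order of 1.71, C6-N2 with a bond order of 2.07 and N2-O8 with a bond order of 1.38.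

B: Which partner gives electrons to which?

A: The substrate has given up electron density at the saddle point, and the fluorophenyl nitrile oxide has taken up electron density at the saddle point.

B: How high is the barrier?

A: For the energies, the measure is gas-phase electronic energy, from the separate molecules. Behind both energies and geometries stands the neural network potential OrbMol v2. The potential approximates ωB97M-V with def2-TZVPD. A small network taught on like steps at the potential's target DFT level corrected geometries and energies alike. The calculation gives this step a 10.9 kcal/mol barrier. The barrier rests on one starting conformer.

B: Where does the step come out?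

A: The two sides stand apart by a -53.3 kcal/mol reaction energy between the isolated, relaxed molecules of the two sides.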